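A: Here is the problem. The reaction is `C[CH:5]1[CH2:6][NH:2][NH:7][C:1]1(C)C>>[H]/[N:2]=[NH+:7]/[C-:1](C)C.C[CH:5]=[CH2:6]`, a five-membered ring with two adjacent nitrogens that gives two molecules. What are the barrier and the reaction energy?

The energies are electronic energies at B3LYP-D3/TZVP in the gas phase, each side as the set optimised it, each molecule on its own: the energies and the saddle point come from the RGD1 data set, which assigned the saddle point to this reaction with a trained classifier and reports no path followed from it at a DFT level. Ours are the bond orders (Wiberg, IAO basis) and the IAO charges, at B3LYP-D3(BJ)/def2-SVP on the set's geometries.

B: Read the structures before anything else. Which ring bonds go?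

A: In the reactant C1 carries two methyl groups and is bonded to C5 and to N7. C5 bears one methyl group and is bonded to C6, and C6 is bonded to N2, which closes the ring back to N7. In the products, propene holds C5 and C6, and the other fragment holds C1, N7 and N2. So C1-C5 breaks and C6-N2 breaks, two bonds.

B: And what remains?

A: C5-C6 rises to a double bond, and N7-N2 rises to a double bond. The reacting atoms form a ring of five atoms at the transition state.

B: One breaking bond joins two carbons, the other a carbon and a nitrogen. How long are they at the saddle point, and is one further along?

A: The optimised saddle point has lengths of 2.30 Å for C1-C5 and 2.21 Å for C6-N2 at the transition state. On their progress: C1-C5 has made 64% of its change in bond order, and C6-N2 has made 60% of its change in bond order. The verdict on the pair is that C1-C5 and C6-N2 are about equally far along at the transition state.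

B: How evenly do all five bonds change?

A: The bond orders yield a synchronicity of 0.97 at the transition state.

B: Where does the saddle point sit between the two sides?

A: By the same shares, this is a late transition state.

B: Now the energies. The products are drawn with formal charges on N7 and C1. What does the cleavage cost?

A: The calculation finds a reaction energy that comes to 40.5 kcal/mol.

B: How high is the climb?

A: It comes out as a 51.8 kcal/mol barrier above the reactant.

B: And for the back reaction, the two fragments closing the ring?

A: That direction has an 11.3 kcal/mol reverse barrier above the separate products.

The answer: a barrier of 51.8 kcal/mol above the reactant at B3LYP-D3/TZVP; a reaction energy of 40.5 kcal/mol at B3LYP-D3/TZVP.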